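`c1coc([C:8]#[N+:2][N-:3][C:5]2=[C:4]([CH3:10])CCC2)c1`

Two bonds to hydrogen are your starting point, H10-C8 to be made and H10-C10 to be broken, in this reaction: `c1coc([C:8]#[N+:2][N-:3][C:5]2=[C:4]([CH3:10])CCC2)c1>>c1coc(/[CH:8]=[N:2]/[N:3]=[C:5]2/CCC[C:4]2=[CH2:10])c1`. As drawn, from left to right, this step is a [1,6] shift of hydrogen from a methyl group, cis to the dipole on the far carbon of the vinyl group, to the nitrile carbon of an N-vinyl nitrile imine, giving an azine. This shift is one of two rival steps of this nitrile imine, and this calculation does not show it to beat the other, ring closure to a 4H-pyrazole. What do you have on the left? You have a nitrile imine. C8 carries the furan ring and is drawn with a triple bond to N2. N2 bears the formal plus charge, and N3 bears the formal minus charge. N3 is bonded to C5, one alkene carbon of a cyclopentene ring, and C5 is drawn with a double bond to C4, the other. C4 also carries the methyl carbon C10, and H10 is one of the three hydrogens on C10. And on the right? You have an azine with no formal charges. C8 now carries the former H10 beside the furan ring, and N2-C8 is drawn as a double bond. C5-N3 rises to a double bond. C4-C5 drops to a single bond. C10-C4 rises to a double bond, and C10 is a terminal methylene with two hydrogens. What are the neighbours of the ring carbons on the right? C5 has N3, C4 and a ring methylene; C4 has C5, C10 and a ring methylene. Electronic energies in the gas phase are used throughout; one set of geometries, optimised at B3LYP-D3(BJ)/def2-SVP, serves both levels; by reaction energy is meant the difference between the reactant and the product, each at its lowest located minimum. This step's reaction energy is -23.4 kcal/mol at M06-2X/def2-TZVP and -26.3 kcal/mol at ωB97M-V/def2-TZVP: a shift of -2.9 kcal/mol. Within the class, over 99 counted steps, the shift has a median of -3.7 kcal/mol, eight of ten from -5.1 kcal/mol to -2.9 kcal/mol; this step is among those counted and lies at the upper end of that span. As to a further step of the class, take 3.7 kcal/mol off the value at M06-2X/def2-TZVP, and the result estimates that step's reaction energy at ωB97M-V/def2-TZVP, usually to within 1.4 kcal/mol, as far as that span reaches from the median; what the margin covers is the shift's spread among the counted steps, not the error of either level. This step by the rule: -23.4 kcal/mol less 3.7 kcal/mol comes to -27.1 kcal/mol; the value computed at ωB97M-V/def2-TZVP is -26.3 kcal/mol; the two values lie 0.8 kcal/mol apart, inside the margin; taken over unchanged, the value at M06-2X/def2-TZVP would lie 2.9 kcal/mol from the one at ωB97M-V/def2-TZVP.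

How often such an estimate holds was counted on some computed cases of the class; for further cases it may hold less often.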